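Partner A is `[NH2+]=[CH:6][NH:9][O-:5]`, which bears O5, C6 and N9, and partner B is `C[C:8]([NH2:3])=O`, which bears N3 and C8. The frontier orbitals come into view at once: the calculation places the HOMO of partner A at -4.9 eV at B3LYP-D3(BJ)/def2-SVP and the LUMO of partner B at 0.8 eV at B3LYP-D3(BJ)/def2-SVP. For the opposite pairing it places the HOMO of partner B at -6.7 eV at B3LYP-D3(BJ)/def2-SVP and the LUMO of partner A at 0.2 eV at B3LYP-D3(BJ)/def2-SVP. Which pairing lies closer in energy? By the calculation, the gap from the HOMO of partner B to the LUMO of partner A at B3LYP-D3(BJ)/def2-SVP, 7.0 eV, is larger than the gap from the HOMO of partner A to the LUMO of partner B at B3LYP-D3(BJ)/def2-SVP, 5.8 eV. In which direction does charge actually move at the saddle point? Here bond orders are Wiberg bond orders in the IAO basis and charges are IAO charges, at B3LYP-D3(BJ)/def2-SVP. On that footing, partner A has given up 0.11 e of charge at the transition state.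

The drawn structures fix what has to happen. Partner A carries a formally negative oxygen, O5, bonded to N9, and N9 is bonded to C6, the carbon of the formally cationic iminium end. Partner B is an amide in which the carbonyl carbon C8 bears a methyl group and the amino nitrogen N3. In the product O5 is acylated and N3 sits on C6. C8-O5 forms, C6-N3 forms, and C8-N3 breaks. The amino group is thus handed from the acyl carbon to C6 while the acyl group passes to oxygen. The reacting atoms O5, N9, C6, N3 and C8 close a ring of five atoms at the transition state.

How far apart are these atoms at the saddle point? The optimised geometry shows 2.00 Å for C6-N3 and 1.69 Å for C8-O5 and 1.54 Å for C8-N3 at the transition state. For reference, the amide bond starts with C8-N3 measuring 1.36 Å at the reactant end of the path. Does the carbonyl carbon release its nitrogen while the oxygen arrives, or does a separate stage intervene? According to the calculation, along the path the bonds change in one stage. Within that passage, along the path C8-O5 changes before C8-N3. How far has each of these two bonds at C8 come? The bond orders show that C8-O5 has covered 53% of the way to its product bond order at the transition state, and that C8-N3 has covered 34% of the way to its product bond order. Where between reactants and product does the saddle point lie? By the calculation, this is a central transition state.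

What remains is the height of the climb. For this, energies are given in electronic energy at M06-2X/def2-TZVP//B3LYP-D3(BJ)/def2-SVP in the gas phase, unless something else is named, and a barrier is counted from the separated molecules. The calculation gives a barrier of 25.2 kcal/mol in electronic energy above the separated molecules at M06-2X/def2-TZVP//B3LYP-D3(BJ)/def2-SVP in the gas phase.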